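We put the whole step on the board.

`[Au+:2]<-1(<-[C:6](C[NH:8][C:5](=[O:3])/C(CC(=[O:4])O)=C/C)#[CH:1]1)<-[C:7]1N(c2c(C)cc(cc2C)C)CCN1c1c(C)cc(cc1C)C>>[Au:2](<-[C:7]1N(CCN1c1c(cc(C)cc1C)C)c1c(cc(C)cc1C)C)/[CH:1]=[C:6]1\C[NH+:8]=[C:5](/C(=C/C)CC(=[O:4])O)[O:3]1`

We begin at the far end, at the carboxylic acid, whose carbonyl oxygen is O4. A methylene ties that acid to an alkene carbon, which also carries an ethylidene group and sits on the amide carbon C5.

The energies and structures were obtained with the neural network potential OrbMol v2.

Moving on, C5 holds O3 and the nitrogen, and that nitrogen carries H8. A second methylene leads from the nitrogen to the alkyne carbon C6, and C6 is triply bonded to C1, the terminal carbon with its own hydrogen. C1 and C6 together hold side-on to Au2, and with that we reach the metal. At the start Au2 bears a dimesityl imidazolidinylidene carbene. The system holds a single positive charge in all, with no counterion.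

The step is the attack of an amide oxygen on an alkyne bound to gold.

In the drawing C6-O3 forms, and Au2-C6 breaks. The new ring runs through C6, the methylene, the nitrogen, C5 and O3, and at the far side of the drawing that nitrogen bears the positive charge and keeps H8.

The drawing leaves us with questions. How far along is the new bond at the saddle, and how much grip does gold keep on C6? Does the metal slide onto C1? What happens to the alkyne and the amide? Does H8 stay in contact with O4? What does the step cost?

We take the new bond first. C6-O3 goes from 2.07 Å in the transition structure to 1.47 Å in the product form. At the saddle point Au2-C6 comes to 2.62 Å; it is 2.28 Å in the reactant form and 2.91 Å in the product form. Au2-C1 moves from 2.20 Å in the reactant form to 2.10 Å at the saddle point and to 2.05 Å in the product form. In the reactant form the angle Au2-C1-C6 is 78°, at the transition state 99°, in the product form 119°. Now the organic frame. At the transition state C1-C6 stands at 1.25 Å; it is 1.22 Å in the reactant form and 1.31 Å in the product form. O3-C5 goes from 1.22 Å in the reactant form to 1.24 Å at the saddle point and to 1.30 Å in the product form. Then the axis through gold. At the saddle point the angle C7-Au2-C1 is 175°, in the product form 174°. In the reactant form the contact H8···O4 is 2.0 Å, at the transition state 2.0 Å, in the product form 1.9 Å.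

OrbMol v2 aims to copy ωB97M-V/def2-TZVPD; a small network trained at this level on like steps corrected the electronic energies.

We turn to the energies.

The scale is gas-phase electronic energy, from the starting minimum.

The path passes over a saddle point 5.6 kcal/mol above the start.

One starting conformer underlies the barrier.

Counted from the start, the final form is 10.3 kcal/mol lower.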